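`C[C@@:9](O)([CH:8]=O)[C:1](N)=[O:6]`

Two carbonyl groups flank C9 as drawn. C9 carries a methyl group, a hydroxyl group, the formyl carbon C8 and the amide carbon C1, and with these four different groups it is a stereocentre. C8 bears one hydrogen and its own carbonyl oxygen. C1 bears an amino group and the carbonyl oxygen O6. The step is `C[C@@:9](O)([CH:8]=O)[C:1](N)=[O:6]>>C/[C:9](O)=[C:1](\N)[O:6][CH:8]=O`. Its class: steps of two public data sets, computed anew, in which bonds between the same elements form, break and change their order in the same pattern.

What is lost from the reactant? C9-C8 breaks, so the formyl group parts from C9 as a unit: C8 keeps its hydrogen and its carbonyl oxygen. C1-O6 drops to a single bond, so the amide carbonyl is gone from the structure as drawn.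

What is new in the product? C8-O6 forms, and the formyl group now stands on O6, which gives a formate ester. C9-C1 rises to a double bond. C9 now bears the methyl group and the hydroxyl group on that double bond, and it is no longer a stereocentre. C1 bears the amino group and O6.

Which atoms carry these changes? All four bonds on the list run among C8, C9, C1 and O6. At the saddle point these reacting atoms form a ring of four atoms.

Which groups stand by? The methyl group and the hydroxyl group on C9, the amino group on C1 and the carbonyl oxygen on C8 each keep their bond to the same atom in the same step. Of the bonds drawn, one forms, one breaks, and two change their order.

Counted from the minimum at the reactant end of the path: electronic energies, gas phase, geometries from B3LYP-D3(BJ)/def2-SVP throughout. 54.5 kcal/mol at M06-2X/def2-TZVP, 54.8 kcal/mol at ωB97M-V/def2-TZVP: this step's barrier moves by +0.3 kcal/mol between the two. Eight of ten of the 241 steps of its class computed alike show a move between -1.3 kcal/mol and +0.7 kcal/mol, with a median of -0.4 kcal/mol: this step lies inside that span. A small median move, -0.4 kcal/mol: what counts on a next step of this class computed alike is the allowance, 1.1 kcal/mol around the barrier at M06-2X/def2-TZVP with the median added: it held in eight of ten or more of these steps. For this step the sum is 54.1 kcal/mol and the barrier at ωB97M-V/def2-TZVP 54.8 kcal/mol: 0.7 kcal/mol apart, within the allowance; without the median added the miss is 0.3 kcal/mol; this step is itself among the 241 steps counted.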